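`Cl[C:4]#[N+:7][O-:6].CC(=O)OC[CH:9]=[C:1](C)C`

Two new bonds to find, C4-C9 and O6-C1: where do they sit in `Cl[C:4]#[N+:7][O-:6].CC(=O)OC[CH:9]=[C:1](C)C>>CC(=O)OC[C@@H:9]1[C:4](Cl)=[N:7][O:6][C:1]1(C)C`? As drawn, from left to right, this step is a 1,3-dipolar cycloaddition of a nitrile oxide to an alkene.

Start on the left. What is the first molecule? It is a nitrile oxide carrying chlorine: C4 bears the chlorine atom and is drawn with a triple bond to N7, N7 has a formal positive charge, and O6, bonded to N7, has a formal negative charge. And the second molecule? It is an acetate ester with one carbon-carbon double bond, C9-C1. You find two methyl groups on C1. On C9 you find one hydrogen and a methylene group, whose oxygen carries the acetyl group.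

Now look at the right side, where you have one molecule with a ring of five atoms, running C4, N7, O6, C1, C9. What is gone? No atom leaves either partner, and no connection between two atoms is lost. C4-N7 drops to a double bond, and C9-C1 drops to a single bond. The two formal charges are gone from the drawing, and C9 is drawn as a stereocentre with one fixed configuration.

One set of geometries, optimised at B3LYP-D3(BJ)/def2-SVP, serves both levels; each reaction energy is taken between the separate, relaxed molecules of the two sides; the comparison is of electronic energies in the gas phase. The reaction energy of this step is -56.2 kcal/mol at B3LYP-D3(BJ)/def2-SVP, -51.3 kcal/mol at B3LYP-D3(BJ)/def2-TZVP: a shift of +4.9 kcal/mol. For this class (1,539 counted steps), the shift has a median of +4.4 kcal/mol, eight of ten from +3.3 kcal/mol to +5.6 kcal/mol; this step, one of those counted, lies inside that span. For a further step of this class, the class's rule gives that step's reaction energy at B3LYP-D3(BJ)/def2-TZVP as the one at B3LYP-D3(BJ)/def2-SVP plus 4.4 kcal/mol, usually to within 1.2 kcal/mol, that span's farthest reach from its median; it is the shift's spread that the margin measures: how near either level comes to the true value is another matter. Worked on this step, -56.2 kcal/mol plus 4.4 kcal/mol makes -51.8 kcal/mol; the calculation at B3LYP-D3(BJ)/def2-TZVP has -51.3 kcal/mol; the two values lie 0.5 kcal/mol apart, inside the margin.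

How often such an estimate holds was counted on some computed cases of the class; for further cases it may hold less often.

With the geometries unchanged, a better level, ωB97M-V/def2-TZVP, gives this step a reaction energy of -63.4 kcal/mol.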